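Question: how does the step `C[NH:7][CH3:8].NC[N:9]=[CH2:1]>>C[NH:7][CH2:1][N:9](CN)[CH3:8]` run along its path, where does its transition state lie, and how high is its barrier?

Start with what the drawn structures show. In `C[NH:7][CH3:8]` the nitrogen N7 carries one hydrogen and two methyl groups, one of which is C8. In `NC[N:9]=[CH2:1]` the methylene carbon C1 is doubly bonded to N9, and N9 also carries an aminomethyl group. In the product `C[NH:7][CH2:1][N:9](CN)[CH3:8]` the carbon C1 sits between N7 and N9, and the methyl group C8 stands on N9. The changes can be named directly. C1-N7 forms. N9-C8 forms. C8-N7 breaks. C1-N9 drops to a single bond. The reacting atoms N7, C1, N9 and C8 make a ring of four atoms at the transition state.

From the structures alone a forecaster expected the two events to differ in kind. The forecaster reasoned that the lone pair on N7 should reach C1 easily, so that C1-N7 would develop before N9-C8. It reasoned that the transfer of the methyl group between the two nitrogens would be the hard part, since a saturated carbon could only be partly bonded to both at once across a four-membered ring. The forecaster pictured one saddle point that would be governed by the methyl shift and would lie late, with addition and transfer expected as two stages of the path. The barrier was expected to be that of a four-centre alkyl migration between heteroatoms.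

Now the path itself, from the reactant end. Two conventions are needed: energies are given in electronic energy at B3LYP-D3(BJ)/def2-SVP in the gas phase, unless something else is named, and a barrier is counted from the complex of the two partners, and the charges are IAO charges and the bond orders are of Wiberg's kind, in the IAO basis. The place to look at near the start of the stretch is the contact between C1 and N7, with the methyl group C8 as a second check: at 24% of the stretch of the path in which the bonds change the electronic energy at B3LYP-D3(BJ)/def2-SVP in the gas phase is 26.7 kcal/mol above the complex of the two partners, with C1-N7 at 1.84 Å (bond order 0.43), N9-C8 at 2.70 Å (0.01), C8-N7 at 1.46 Å (1.00).

Next, look at where the methyl carbon stands between its two nitrogens at the top of the profile: at 69% of that stretch the energy is 68.8 kcal/mol, with C1-N7 at 1.48 Å (bond order 0.94), N9-C8 at 2.26 Å (0.43), C8-N7 at 2.02 Å (0.47). This point is the saddle, and regarding its position, the blind forecast that the transition state would be late holds: judged by how far the bond changes have come, the transition state is late.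

Which bond moves when? On the sequence of the two new bonds, the forecast that C1-N7 would change before N9-C8 along the path holds: along the path C1-N7 changes before N9-C8. For the bond that is given up, along the path C8-N7 lags behind C1-N7. As to the form of the profile, the blind forecast that the path would run in two stages does not hold: the path has a single stage.

How high is the climb? The path's own top corresponds to a 68.8 kcal/mol barrier in electronic energy above the complex of the two partners at B3LYP-D3(BJ)/def2-SVP in the gas phase. A single-point energy on the same geometries yields a 72.5 kcal/mol barrier in electronic energy above the complex of the two partners at ωB97M-V/def2-TZVP//B3LYP-D3(BJ)/def2-SVP in the gas phase. The blind forecast of 45.0 kcal/mol for the barrier in electronic energy above the complex of the two partners at B3LYP-D3(BJ)/def2-SVP in the gas phase was 23.8 kcal/mol too low.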